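What can be read off the drawings before any energy is asked for? In the ylide `C/[N+:9]([CH2-:5])=[CH:7]\C#N`, N9 carries a methyl group and a formal positive charge, C5 is a bare methylene end with the formal negative charge, and C7 bears a cyano group. In the alkyne `CC(C)(C)[C:6]#[CH:2]`, C6 carries the tert-butyl group and C2 only a hydrogen. The product `CC(C)(C)[C:6]1=[CH:2][C@H:7](C#N)[N:9](C)[CH2:5]1` holds a five-membered ring. To reach it, C7-C2 forms and C5-C6 forms, and C2-C6 drops to a double bond and N9-C7 to a single bond.

What would one expect from that alone? The forecaster reasoned that one alkyne pi bond and the delocalised ylide system are traded for two carbon-carbon single bonds, and it reasoned that the ring costs nothing to speak of. The reaction energy should therefore be strongly negative. For the barrier, the forecaster argued that the cyano group weakens the ylide as a donor, while the alkyne was thought to offer no good acceptor. Against this, the forecaster judged such ylides to be very reactive, and it thought that the tert-butyl carbon next to the unsubstituted C5 would ease the approach. It expected a middling value from this balance.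

Before a number can mean anything, its convention has to be fixed: the level is ωB97M-V/def2-TZVP//B3LYP-D3(BJ)/def2-SVP in the gas phase and the energies are given in electronic energy, unless something else is named; a barrier is counted from the separated molecules. How high is the saddle point then? The calculation finds a 3.7 kcal/mol barrier in electronic energy above the separated molecules at ωB97M-V/def2-TZVP//B3LYP-D3(BJ)/def2-SVP in the gas phase. On the height of the climb, the blind forecast of 13.0 kcal/mol for the barrier in electronic energy above the separated molecules at ωB97M-V/def2-TZVP//B3LYP-D3(BJ)/def2-SVP in the gas phase lies 9.3 kcal/mol over the calculated value. What does the ring closure pay back? Across the whole step stands a -77.5 kcal/mol reaction energy in electronic energy between the separate, relaxed molecules of the two sides at ωB97M-V/def2-TZVP//B3LYP-D3(BJ)/def2-SVP in the gas phase. The blind forecast of -58.0 kcal/mol for the reaction energy in electronic energy between the separate, relaxed molecules of the two sides at ωB97M-V/def2-TZVP//B3LYP-D3(BJ)/def2-SVP in the gas phase lies 19.5 kcal/mol over the calculated value.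

From where else can the same saddle point be counted? The two partners form a complex on the way, and from there the computed value is a 9.2 kcal/mol barrier in electronic energy above the complex of the two partners at ωB97M-V/def2-TZVP//B3LYP-D3(BJ)/def2-SVP in the gas phase. How far apart do the two zeros lie at the level of the geometry itself? There, counted from the complex of the two partners the barrier in electronic energy at B3LYP-D3(BJ)/def2-SVP in the gas phase is 7.2 kcal/mol higher than counted from the separated molecules. Keep basis-set superposition in mind: with a double-zeta basis, partners that sit close use each other's basis functions, so the complex and the saddle point both come out a few kcal/mol too low relative to the separated molecules.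

What do other levels make of the same structures? In the calculation, keeping the structures of the saddle point and of the minima on both sides as B3LYP-D3(BJ)/def2-SVP gave them, the barrier in electronic energy above the separated molecules in the gas phase is 1.4 kcal/mol at B3LYP-D3(BJ)/def2-SVP, 2.9 kcal/mol at M06-2X/6-311+G(d,p), 2.9 kcal/mol at ωB97X-D/def2-SVP and 3.7 kcal/mol at ωB97M-V/def2-TZVP. And what does a surrounding medium do? For the polar case, going from the gas phase to the SMD (solvation model based on density) continuum model of acetonitrile at B3LYP-D3(BJ)/def2-SVP, in electronic energy, raises the barrier, counted from the separated molecules, by 3.2 kcal/mol. For the other medium, going from the gas phase to the SMD (solvation model based on density) continuum model of toluene at B3LYP-D3(BJ)/def2-SVP, in electronic energy, raises the barrier, counted from the separated molecules, by 1.9 kcal/mol.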